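Nitro member: `[CH2:8]=[N+:4]=[N-:7].C[C:2]([N+](=O)[O-])=[CH2:9]>>C[C@@:2]1([N+](=O)[O-])[N:7]=[N:4][CH2:8][CH2:9]1`

Methoxy member: `[CH2:8]=[N+:4]=[N-:7].CO[C:2](C)=[CH2:9]>>CO[C@:2]1(C)[N:7]=[N:4][CH2:8][CH2:9]1`

Each of the two reactions drawn here, read from left to right, is a 1,3-dipolar cycloaddition of a diazo compound to an alkene.

Same in both: the diazomethane partner and the carbon frame of the alkene. Diazomethane is the three-atom chain C8, N4, N7, with C8 as its carbon end, N4 in the middle with a positive formal charge and N7 at the other end with a negative one. The alkene has a methylene end, C9, double-bonded to C2, and C2 carries a methyl group. Two bonds form, C8-C9 and N7-C2, and none is drawn as breaking. C8-N4 drops to a single bond, and C9-C2 drops to a single bond. The one change is the group on C2: a nitro group in the nitro member, a methoxy group in the methoxy member. That group sits directly on C2, an atom that gains a bond, the one to N7. Each product is a ring of five atoms, C2, N7, N4, C8 and C9, with a double bond between N7 and N4, and C2 holds the methyl group and the varied group.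

Which barrier is the lower is said only for gaps over 1.0 kcal/mol; electronic energy and the gas phase hold for every barrier here; the two barriers have one kind of zero: the separated molecules; each structure is the one optimised at B3LYP-D3(BJ)/def2-SVP, whatever the level of its energy.

At M06-2X/def2-TZVP the barrier is 9.6 kcal/mol for the nitro member and 24.9 kcal/mol for the methoxy member: the two lie 15.3 kcal/mol apart, and the nitro member has the lower barrier.

The nitro member comes to a barrier of 9.4 kcal/mol at ωB97M-V/def2-TZVP, the methoxy member to one of 23.6 kcal/mol, a gap of 14.2 kcal/mol with the nitro member as the lower.

Set against M06-2X/def2-TZVP, ωB97M-V/def2-TZVP moves the nitro member's barrier by -0.2 kcal/mol and the methoxy member's by -1.3 kcal/mol: the gap (the methoxy member's barrier less the nitro member's) goes from +15.3 kcal/mol to +14.2 kcal/mol and so moves by 1.1 kcal/mol.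

With 131 pairs of 148 reactions of this class counted, 1.2 kcal/mol is the median size of a barrier's move and 0.3 kcal/mol that of a gap's; eight of ten gaps move by 0.6 kcal/mol or less; of the 109 pairs whose gap is called at M06-2X/def2-TZVP, the order is kept at ωB97M-V/def2-TZVP by 108, turned round by none and too close to call for 1; this pair is among those counted.

With a further pair of the class in view, take the gap at M06-2X/def2-TZVP as the estimate of the gap at ωB97M-V/def2-TZVP, usually to within 0.6 kcal/mol; the barriers themselves move at least twice as far: 1.2 kcal/mol in the median against 0.3 kcal/mol; these numbers are on the change of level alone, not on how true either level is.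

With 1.1 kcal/mol, the move of this pair's gap lies beyond the 0.6 kcal/mol that eight of ten keep; and the order stands: the lower barrier is the nitro member's at M06-2X/def2-TZVP and at ωB97M-V/def2-TZVP.

How often such an estimate holds was counted on some computed cases of the class; for further cases it may hold less often.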